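In `Cc1ccc([N+:9]([CH-:3][C:5](C)=[CH2:1])=[CH2:7])cc1>>Cc1ccc([N:9]2[CH:3]=[C:5](C)[CH2:1][CH2:7]2)cc1`, the nitrogen N9 of the reactant carries a para-methylphenyl group and stands between two carbons. One of them, C7, is a methylene end, drawn with a double bond to N9, which bears the positive formal charge. The other, C3, bears one hydrogen and the negative formal charge. C3 is joined to C5, and C5 carries a methyl group and a double bond to the methylene carbon C1. The reactant is an open chain of five atoms, C7, N9, C3, C5 and C1, with a methylene carbon at each end. In the reaction as drawn, the two chain ends meet and the new bond C7-C1 forms. N9-C7 drops to a single bond, C5-C1 drops to a single bond, and C3-C5 rises to a double bond. The product is a neutral molecule with a new five-membered ring, in which N9 is an uncharged ring nitrogen, C1 and C7 are both ring methylene carbons, and C3 bears its hydrogen on the new double bond.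

A card (a summary in numbers, counted over reactions of one class) of this reaction's class rests on 49 reactions that we have computed ourselves; each is, as drawn, a 1,5-electrocyclisation of a C-vinyl azomethine ylide; all of them start from an N-methyl azomethine ylide with a CH2 end and a 1-substituted vinyl group on its other carbon, or an azomethine ylide with a CH2 end and a prop-1-en-2-yl group on its other carbon and a carbon group on nitrogen. At ωB97M-V/def2-TZVP//B3LYP-D3(BJ)/def2-SVP in the gas phase, all energies are electronic; a barrier counts from the minimum at the reactant end of the path. The card's barriers: median 8.8 kcal/mol; eight in ten from 7.5 kcal/mol to 10.5 kcal/mol. Estimating each member by the median of all the others gives a mean absolute error of 1.0 kcal/mol, and 88% of the members come out within two kcal/mol. Made without this reaction, the estimate is 8.8 kcal/mol. Computed, this reaction's barrier comes to 8.4 kcal/mol. Among the card's barriers this one lies inside the span that holds eight of ten. By 0.4 kcal/mol the estimate is too high: a miss smaller than the card's mean error, 1.0 kcal/mol. At the saddle point, for C7-C1 eight of ten of the card's reactions have 2.43 Å to 2.54 Å, the card estimates 2.50 Å, and the calculation gives 2.51 Å.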